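The reactant side as drawn is `NC(C[CH:5](O)[OH:1])[C:4]#[N:8]`: a short carbon chain that bears a cyano group and an amino group on one carbon and, beyond a methylene, a carbon with two hydroxyl groups and one hydrogen. The whole step is `NC(C[CH:5](O)[OH:1])[C:4]#[N:8]>>NC(C[C:5](O)=[O:1])/[CH:4]=[N:8]/[H]`, giving a carboxylic acid group and an imine. Two bonds form, C4-H5 and N8-H1; two bonds break, C5-H5 and O1-H1. The reacting atoms make a ring of six atoms at the transition state.

In e, and in the order reactant end of the path, transition state, product end, the named atoms bear these IAO charges, at B3LYP-D3(BJ)/def2-SVP: H5 0.07, 0.03, 0.09; C5 0.31, 0.44, 0.52; O1 -0.55, -0.47, -0.44; H1 0.35, 0.31, 0.24; N8 -0.24, -0.40, -0.41; C4 0.10, 0.04, 0.03. N8 is the nitrogen of the cyano group, bonded in the reactant to C4 alone; among the named atoms N8 has become more negative by 0.16 e on the way to the transition state, more than any other. C5 is the chain-end carbon that carries both hydroxyl oxygens and the hydrogen H5, and the largest shift toward positive charge among the named atoms on the way to the transition state is C5's: 0.13 e.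

Bond by bond, the Wiberg order (IAO basis, at B3LYP-D3(BJ)/def2-SVP) at the reactant end of the path, the transition state, the product end: C4-H5 0.00, 0.61, 0.92; N8-H1 0.01, 0.34, 0.92; C5-H5 0.92, 0.26, 0.00; O1-H1 0.84, 0.51, 0.00; C5-O1 0.97, 1.29, 1.81; C4-N8 2.86, 2.22, 1.98. The hydrogen H5 travels from carbon to carbon and the hydrogen H1 from the hydroxyl oxygen O1 to the cyano nitrogen; in the calculation, of the bonds that form or break, C5-H5, which breaks, has come furthest at the transition state, 72% of its change in bond order, and N8-H1, which forms, least, 36%. N8-H1 and O1-H1 make up 38% and 36% of the stretching of the four forming and breaking bonds in the transition state's imaginary mode (1261i cm-1): the largest shares. Reactant end of the path, transition state, product end: in that order, the sum of the Wiberg orders of the changing bonds that end at one atom: N8 (N8-H1 and C4-N8): 2.87, 2.56, 2.90, the transition state's the lowest of the three; C5 (C5-H5 and C5-O1): 1.89, 1.55, 1.81, the transition state's the lowest of the three. For this double hydrogen transfer from the diol carbon and its hydroxyl group to the cyano group, the calculation gives a barrier of 66.4 kcal/mol in electronic energy above the minimum at the reactant end of the path at ωB97M-V/def2-TZVP//B3LYP-D3(BJ)/def2-SVP in the gas phase.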